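`C[O:6][CH:7](N)[NH:8][CH:5](C)C`

Notes to self, groups as drawn. In the reactant, C7 is one carbon with three heteroatoms on it: the oxygen O6 of a methoxy group, the nitrogen of an amino group, and N8. Its fourth substituent is a hydrogen. N8 holds C7, one hydrogen and C5. C5 is the methine carbon of an isopropyl group, so it bears two methyl groups and one hydrogen. O6 holds C7 and its methyl group. The whole step as drawn: `C[O:6][CH:7](N)[NH:8][CH:5](C)C>>[H]/[N:8]=[CH:7]/N.C[O:6][CH:5](C)C`. Its class: steps of two public data sets, computed anew, in which bonds between the same elements form, break and change their order in the same pattern.

One neutral molecule gives two neutral molecules, and no atom carries a formal charge on either side. The reacting atoms are C5, O6, C7 and N8. Two bonds break: C5-N8 and C7-O6. One bond forms: C5-O6. C7-N8 rises to a double bond in the drawn product. No hydrogen changes its atom here, and the amino group on C7, the methyl group on O6 and the two methyl groups on C5 are spectators as drawn. At the saddle point, C5, O6, C7 and N8 form a ring of four atoms. What is new on the product side: one product is the ether `C[O:6][CH:5](C)C`, where O6 now bears the isopropyl group beside its methyl group. The other is `[H]/[N:8]=[CH:7]/N`, where C7 now bears a double bond to N8 beside its amino group and hydrogen, and N8 bears one hydrogen and no carbon substituent other than C7.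

Both barriers are electronic energies in the gas phase, counted from the minimum at the reactant end of the path, on geometries from B3LYP-D3(BJ)/def2-SVP. 80.5 kcal/mol at B3LYP/def2-SVP, 79.3 kcal/mol at B3LYP-D3(BJ)/def2-SVP: this step's barrier moves by -1.2 kcal/mol between the two. In its class, 143 steps computed alike, the same change comes to -0.3 kcal/mol in the median and to between -1.0 kcal/mol and +0.3 kcal/mol in eight of ten: this step lies under the lower end of that span. A small median move, -0.3 kcal/mol: what counts on a next step of this class computed alike is the allowance, 0.7 kcal/mol around the barrier at B3LYP/def2-SVP with the median added: it held in eight of ten or more of these steps. For this step the sum is 80.2 kcal/mol and the barrier at B3LYP-D3(BJ)/def2-SVP 79.3 kcal/mol: 0.9 kcal/mol apart, outside the allowance; with nothing added the two barriers lie 1.2 kcal/mol apart; this step is one of the 143 steps counted.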